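Start with what the drawing gives: `C[C@@H:8]1[CH:3]=[CH:7][O:9]1>>C/[CH:8]=[CH:3]/[CH:7]=[O:9]`. The one group beyond hydrogen on any reacting atom is the methyl group on C8. C8 also holds one hydrogen and is a stereocentre, with its configuration drawn. C3 and C7 bear one hydrogen each and nothing else. O9 bears no substituent at all: its two bonds are the ring bonds to C8 and C7.

As drawn, from left to right, this step is a four-electron ring opening of a 2H-oxete.

Now the account, atom by atom. The reactant has a four-membered ring of three carbons and one oxygen. Walking round it: C8 is singly bonded to C3, C3 is doubly bonded to C7, C7 is singly bonded to O9, and O9 links back to C8. O9 is therefore an ether oxygen, held between the saturated carbon C8 and the alkene carbon C7.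

The product has no ring. It is an open chain: the methyl carbon, C8, C3, C7, and O9 at the end. C7 is now the carbon of an aldehyde group, still with its one hydrogen, and O9 is the carbonyl oxygen. C8 and C3 are the two carbons of an alkene, conjugated with that aldehyde group. This double bond is drawn trans, with the methyl group and C7 on opposite sides of it. In the product C8 is an alkene carbon and carries no stereocentre.

Bookkeeping, reading one drawing against the other. Four bonds change, all among the labelled atoms. O9-C8 breaks, and this is the one bond that goes. No bond forms between atoms that were unbonded in the reactant. O9-C7 rises to a double bond. C3-C8 rises to a double bond. C7-C3 drops to a single bond.

No hydrogen moves: C8, C3 and C7 keep theirs, and the methyl group stays on C8 through a single bond on both sides. Reactant and product are neutral isomers, each with four carbons, one oxygen and six hydrogens, and neither drawing has a formal charge. One molecule goes in and one comes out.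

At B3LYP-D3(BJ)/def2-SVP in the gas phase: electronic energies, counted from the minimum at the reactant end of the path; a bond's progress is the share made of its change in Wiberg bond order between the path's two ends.

23.0 kcal/mol up to the saddle point, -28.4 kcal/mol from end to end of the path.

At the saddle point O9-C8 measures 1.97 Å (bond order 0.52).

There the breaking bond has come 46% of its way; in its class, 209 steps computed alike, the median is 48% and eight of ten lie between 45% and 57%: this step lies at the lower edge of that span, within a point of its end.

Cut in two at their median reaction energy, -27.6 kcal/mol, these steps part so: the more downhill half has its saddle points at a median of 48%, the other half at 50%: 2 points apart, the more downhill half the less far along, but step by step the tie is weak (a correlation of +0.23 between reaction energy and progress; under +0.50): in this class the two halves do not part clearly; this step is of the more downhill half.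

Beside two other classes computed alike, from the most downhill on, each with its median reaction energy and the median of how far the bonds have come at its saddle points: 67 steps of the kind a diimide reduction of an alkyne: -89.5 kcal/mol, 15%; this step's own class, 209 steps: -27.6 kcal/mol, 48%; 45 steps of the kind a loss of dihydrogen from a cyclohexa-1,4-diene to an arene: -3.4 kcal/mol, 47%.

Eight of ten or more of the steps of this step's class keep within 9 points of its median; allow for as much on a next step of the class.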